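Let me start with what the forecaster had. It saw the structures, the bonds that change, the level and the medium. It saw no number of the calculation. I take the same drawing: `Cl/[CH:6]=[CH:5]/[CH:9]=[CH2:7].Clc1ccccc1[CH:1]=[O:3]>>Clc1ccccc1[C@H:1]1[CH2:7][CH:9]=[CH:5][C@H:6](Cl)[O:3]1`. The step drawn here, read from left to right, is a hetero-Diels-Alder reaction of a diene with a heterodienophile. Partner A is `[CH2:7]=[CH:9]/[CH:5]=[CH:6]/Cl`, which bears C5, C6, C7 and C9, and partner B is `[O:3]=[CH:1]c1ccccc1Cl`, which bears C1 and O3.

I read the structures. C7 is a bare methylene end. C6 carries the chlorine. C1 is the carbonyl carbon, and its aryl ring has a chlorine beside the point of attachment. Two bonds form: C7-C1 and C6-O3. C1-O3 drops to a single bond. C7-C9 and C5-C6 each drop to a single bond. C9-C5 rises to a double bond. The product is a six-membered ring that holds O3.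

I turn to the barrier. The forecaster reasoned that a carbonyl with no strong activation would be a poor partner for a diene with chlorine on its end. It expected a mediocre frontier-orbital match. It argued that a carbonyl would be reluctant as a two-atom component. It expected a further penalty in free energy from the loss of translational and rotational freedom.

Next, the two forming bonds. The forecaster reasoned that oxygen would be a poor bond-former at long range. It expected the chlorine to destabilize the developing bond at C6. So C6-O3 should lag and sit long. C7-C1 should lead and sit shorter, since the largest orbital coefficients should meet there.

Then the place on the path. The forecaster reasoned that both bonds would still be short of their final lengths and the pi system only partly reorganized. It concluded that the transition state would be central.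

I leave the forecast there and go to the calculation. The reacting atoms form a ring of six atoms in this exo transition state. The saddle point has a single imaginary frequency of 535i cm-1.

I take the carbon-carbon contact now. The optimised structure has C7-C1 at 2.08 Å at the transition state. The forecast of 2.02 Å for C7-C1 proved 0.06 Å too short, which counts as a hit. The oxygen end comes next. The same structure has C6-O3 at 1.96 Å. The forecast of 2.30 Å for C6-O3 proved 0.34 Å too long. For scale, the path ends with C7-C1 at 1.53 Å at the product end of the path and C6-O3 at 1.37 Å.

I need a common measure. Bond orders are Wiberg bond orders in the IAO basis and charges are IAO charges, at B3LYP-D3(BJ)/def2-SVP. The saddle point carries C7-C1 with a bond order of 0.46 at the transition state and C6-O3 with a bond order of 0.39. Along the four-carbon chain it has C9-C5 with a bond order of 1.46, C7-C9 with a bond order of 1.40 and C5-C6 with a bond order of 1.37. The carbonyl has C1-O3 with a bond order of 1.39. How far have the new bonds come? C7-C1 stands at 47% of its change in bond order, and C6-O3 stands at 37% of its change in bond order. On average the two forming bonds stand at 42% of their change in bond order. The blind forecast that the transition state would be central holds: this is a central transition state.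

Charge is my next check. Partner A has given up 0.22 e of charge at the transition state, and partner B has taken up 0.22 e of charge at the transition state.

Now the energy. The setting, unless another is named: free energy (harmonic, 1 M), ωB97M-V/def2-TZVP//B3LYP-D3(BJ)/def2-SVP, the gas phase, with a barrier measured from the separated molecules. I begin with the cost of reshaping the partners. The electronic distortion energy of partner B at B3LYP-D3(BJ)/def2-SVP in the gas phase, 13.5 kcal/mol, is smaller than that of partner A, 27.7 kcal/mol. The two then meet with an electronic interaction energy of -21.7 kcal/mol between the two distorted partners at the transition state at B3LYP-D3(BJ)/def2-SVP in the gas phase. On the electronic side, the climb comes to a barrier of 19.4 kcal/mol at B3LYP-D3(BJ)/def2-SVP in the gas phase, in electronic energy, above the separated molecules. Across the whole step the calculation has a -14.1 kcal/mol reaction energy at ωB97M-V/def2-TZVP//B3LYP-D3(BJ)/def2-SVP in the gas phase, in free energy (harmonic, 1 M), between the separate, relaxed molecules of the two sides. One number remains for me. The path has a barrier of 37.8 kcal/mol at ωB97M-V/def2-TZVP//B3LYP-D3(BJ)/def2-SVP in the gas phase, in free energy (harmonic, 1 M), above the separated molecules. The blind forecast of 31.0 kcal/mol for the barrier in free energy (harmonic, 1 M) above the separated molecules at ωB97M-V/def2-TZVP//B3LYP-D3(BJ)/def2-SVP in the gas phase proved 6.8 kcal/mol too low.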